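`C/[N:9]=[N+:4](\C)[N-:1]C(=O)C(F)(F)F.C[C:3]#[CH:6]>>C[N:9]1[N:4](C)[N:1](C(=O)C(F)(F)F)[CH:6]=[C:3]1C`

`C/[N:9]=[N+:4](\C)[N-:1]C(=O)C(F)(F)F.CO[C:3]#[CH:6]>>CO[C:3]1=[CH:6][N:1](C(=O)C(F)(F)F)[N:4](C)[N:9]1C`

Taken from left to right as drawn, the one reaction is a 1,3-dipolar cycloaddition of an azimine to an alkyne and so is the other.

The methyl member and the methoxy member have one azimine on the left-hand side: a chain of three nitrogen atoms in which N9 carries a methyl group and a double bond to N4, N4 carries a methyl group and a formal positive charge, and N1 carries a trifluoroacetyl group and a formal negative charge. Beside it stands a terminal alkyne, with the triple bond C3-C6 and a hydrogen on C6. On the right-hand side of each reaction stands one molecule, a neutral five-membered ring of N9, N4, N1, C6 and C3, in that order round the ring. Two bonds are new there, in both members: N9-C3 forms and N1-C6 forms, and these two close the ring. No drawn bond is gone altogether. N9-N4 drops to a single bond, and C3-C6, triple on the left-hand side, is double on the right-hand side. The formal charges on N4 and N1 are gone as well. The one group that is changed stands on C3. In the methyl member it is a methyl group, and in the methoxy member a methoxy group, bonded through its oxygen. On the left-hand side it sits on the alkyne carbon C3, an atom whose bonds change. On the right-hand side it sits on the same atom, which now has N9 as a ring neighbour and the double bond to C6.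

Only the medium changes; the reaction energies stay electronic and at B3LYP-D3(BJ)/def2-SVP; which member has the lower, that is the more negative, reaction energy is said only for differences above 1.0 kcal/mol; for both members the reaction energy is taken between the separate, relaxed molecules of the two sides, right-hand side less left-hand side; in the solvent model no structure is relaxed again: reactants and products stand as optimised in the gas phase.

The reaction energies in the gas phase are -62.4 kcal/mol (the methyl member) and -72.2 kcal/mol (the methoxy member): the methoxy member is lower in reaction energy by 9.8 kcal/mol.

In a conductor-like polarizable continuum model of acetonitrile the methyl member shows a reaction energy of -53.8 kcal/mol, the methoxy member one of -64.1 kcal/mol: the methoxy member is lower in reaction energy by 10.3 kcal/mol.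

Subtracting the methyl member's reaction energy from the methoxy member's gives the energy of a formal exchange: the methoxy member's reaction forwards, the methyl member's backwards.

From the gas phase to the conductor-like model of acetonitrile, +8.6 kcal/mol is the shift of the methyl member's reaction energy and +8.1 kcal/mol that of the methoxy member's; the difference between the two changes by 0.5 kcal/mol, from -9.8 kcal/mol to -10.3 kcal/mol.

The count for this class covers 570 pairs built from 377 reactions: a reaction energy shifts by 6.7 kcal/mol in the median, a difference by 1.4 kcal/mol (sizes only); eight in ten differences change by 3.1 kcal/mol at most; of 447 pairs with a lower member in the gas phase, that member is still the lower in the conductor-like model of acetonitrile in 399, the other one in 4, and the call is too close in 44; that count includes this pair.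

In the case of one more pair from this class, take the difference as it stands in the gas phase and use that value in the conductor-like model of acetonitrile: eight pairs out of ten stay within 3.1 kcal/mol; the lower member stays the lower in 399 of 447 pairs that can be ranked; single reaction energies are shifted at least twice as much, 6.7 kcal/mol against 1.4 kcal/mol in the median; what is measured is the change of medium, not the error of the continuum model.

Held against that rule, this pair's difference changes by 0.5 kcal/mol, within the rule's 3.1 kcal/mol; the methoxy member stays the lower member, in the gas phase and in the conductor-like model of acetonitrile.

How often such an estimate holds was counted on some computed cases of the class; for further cases it may hold less often.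

On the same geometries the more reliable ωB97M-V/def2-TZVP gives gas-phase reaction energies of -59.7 kcal/mol for the methyl member and -69.9 kcal/mol for the methoxy member.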